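In `Brc1ccc([NH2+:4][BH3-:7])cc1.C/[CH:2]=[N:5]/C>>Brc1ccc([NH:4][BH2:7])cc1.C[CH2:2][NH:5]C`, H4-N5 and H7-C2 have to form, while H4-N4 and B7-H7 have to break. As drawn, from left to right, this step is a transfer of two hydrogens from an amine borane to an imine. Read from the drawing, H4 starts on N4 and ends on N5, and H7 starts on B7 and ends on C2. C2-N5 drops to a single bond. N4 carries a formal positive charge and B7 a formal negative charge in `[BH3-][NH2+]c1ccc(Br)cc1`, and both are neutral in `BNc1ccc(Br)cc1`.

The two sides are joined by one saddle point, and several numbers can be quoted as its barrier. How high is the barrier to this step? In which kind of energy is that height quoted, and from which zero is it counted? How far does the number move from one kind of energy to the next, and how far from one zero to the other?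

For all that follows, barriers are counted from the separated molecules; unless something else is named they are given in electronic energy, in the gas phase, at ωB97M-V/def2-TZVP//B3LYP-D3(BJ)/def2-SVP. In that convention the calculation finds a barrier in electronic energy above the separated molecules at ωB97M-V/def2-TZVP//B3LYP-D3(BJ)/def2-SVP in the gas phase that comes to 8.6 kcal/mol.

The kinds of energy can now be taken in turn, beginning from this bare electronic number. The first rung carries a barrier in electronic energy with zero-point energy above the separated molecules at ωB97M-V/def2-TZVP//B3LYP-D3(BJ)/def2-SVP in the gas phase that comes to 8.2 kcal/mol. The second carries a barrier in enthalpy above the separated molecules at ωB97M-V/def2-TZVP//B3LYP-D3(BJ)/def2-SVP in the gas phase that comes to 7.6 kcal/mol. Going from electronic energy to free energy (harmonic, 1 atm) at B3LYP-D3(BJ)/def2-SVP in the gas phase raises the barrier, counted from the separated molecules, by 12.4 kcal/mol. Beside that shift stands a barrier in free energy (harmonic, 1 atm) above the separated molecules at ωB97M-V/def2-TZVP//B3LYP-D3(BJ)/def2-SVP in the gas phase that comes to 21.0 kcal/mol.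

The treatment of low modes after Grimme gives each vibration an entropy between that of a harmonic oscillator and that of a free rotor, closer to the rotor the softer the vibration, while zero-point energy and enthalpy stay harmonic. Under that treatment the saddle point has a barrier in free energy (low modes after Grimme, 1 atm) above the separated molecules at ωB97M-V/def2-TZVP//B3LYP-D3(BJ)/def2-SVP in the gas phase that comes to 21.5 kcal/mol.

The standard state is the last thing to vary on this ladder. Harmonic vibrations give a barrier in free energy (harmonic, 1 M) above the separated molecules at ωB97M-V/def2-TZVP//B3LYP-D3(BJ)/def2-SVP in the gas phase that comes to 19.2 kcal/mol. The treatment after Grimme gives a barrier in free energy (low modes after Grimme, 1 M) above the separated molecules at ωB97M-V/def2-TZVP//B3LYP-D3(BJ)/def2-SVP in the gas phase that comes to 19.6 kcal/mol.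

All of these barriers have the separated molecules as their zero. The count can also start from the complex that the two partners form, a minimum at the reactant end of the path. Counted from that complex, the calculation gives a barrier in electronic energy above the complex of the two partners at ωB97M-V/def2-TZVP//B3LYP-D3(BJ)/def2-SVP in the gas phase that comes to 20.7 kcal/mol. The same zero carries a barrier in free energy (harmonic, 1 atm) above the complex of the two partners at ωB97M-V/def2-TZVP//B3LYP-D3(BJ)/def2-SVP in the gas phase that comes to 21.5 kcal/mol. How far apart do the two zeros lie? Counted from the complex of the two partners the barrier in electronic energy at B3LYP-D3(BJ)/def2-SVP in the gas phase is 16.3 kcal/mol higher than counted from the separated molecules. One caution: in a basis of this size each partner borrows the other's basis functions once the two are close, which lowers the complex and the transition state by a few kcal/mol against the separated molecules (basis-set superposition).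

Now to where the step leads. The products are `BNc1ccc(Br)cc1` and `CCNC`. The step has a reaction energy in electronic energy between the minima at the two ends of the path at ωB97M-V/def2-TZVP//B3LYP-D3(BJ)/def2-SVP in the gas phase that comes to -23.5 kcal/mol. The path shows a reaction energy in electronic energy between the minima at the two ends of the path at B3LYP-D3(BJ)/def2-SVP in the gas phase that comes to -22.4 kcal/mol.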